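Good, let us start with what you can read off the drawing. One partner is `COC(=O)[C:4]#[N+:1][N-:9]C`. Its C4 carries an ester group, its N9 carries a methyl group, and N1 stands between them, bonded to both. The formal charges sit side by side: plus on N1, minus on N9. The other partner is `CC(=O)[C:8](C)=[CH2:6]`. Its C8 bears a methyl group and an acetyl group, while C6, at the other end of the double bond, is a plain methylene end.

Now the whole step as drawn: `COC(=O)[C:4]#[N+:1][N-:9]C.CC(=O)[C:8](C)=[CH2:6]>>COC(=O)[C:4]1=[N:1][N:9](C)[C@:8](C)(C(C)=O)[CH2:6]1`. The step drawn here, read from left to right, is a 1,3-dipolar cycloaddition of a nitrile imine to an alkene.

Which atoms end up joined? Follow the labels across the arrow and you find C4 bonded to C6 and N9 bonded to C8. Those are the two bonds that form, C4-C6 and N9-C8. Count round the drawn product: C4, N1, N9, C8, C6 and back to C4, a ring of five atoms. C6-C8 drops to a single bond. C4-N1 is drawn triple on the left of the arrow and double on the right. N1 and N9 are joined on both sides, and the right side carries no formal charges. In the drawn product C4 still holds its ester group and N9 its methyl group, and C8 has four neighbours: its methyl group, its acetyl group, N9 and C6.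

Two conventions come next, so that you can read what follows. The level is B3LYP-D3(BJ)/def2-SVP in the gas phase, the energies are given in electronic energy and a barrier is counted from the complex of the two partners, unless something else is named. By bond order is meant the Wiberg bond order in the IAO basis, by charge the IAO charge.

How high is the barrier? The calculation gives a 5.0 kcal/mol barrier above the complex of the two partners, in electronic energy at B3LYP-D3(BJ)/def2-SVP in the gas phase. Beside it stands an 8.4 kcal/mol barrier above the complex of the two partners, in electronic energy at ωB97M-V/def2-TZVP//B3LYP-D3(BJ)/def2-SVP in the gas phase.

Where does the transition state lie? In the calculation, the transition state lies at 25% of the stretch of the path in which the bonds change. How far have the two forming bonds come at that point? Early or late is judged here by the bond orders: on average the two forming bonds have come 18% of their way at the transition state (early under 40%, late over 60%), which makes it early; the place on the way, in per cent of the stretch, is a second measure.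

And do the two new bonds change together or one after the other? Along the path C4-C6 changes before N9-C8. For the marks on each bond, C4-C6 reaches half of its change at 41% of the stretch of the path in which the bonds change, and N9-C8 reaches half of its change at 63% of that stretch. Along the path the bonds change in one stage.

Keep your eye on C4 and C6, and on N9 and C8, along the computed path: at 51% of the stretch of the path in which the bonds change, the electronic energy at B3LYP-D3(BJ)/def2-SVP in the gas phase is 3.7 kcal/mol below the complex of the two partners, with C4-C6 at 1.89 Å (bond order 0.68), N9-C8 at 2.34 Å (0.35). Now look at N9 and C8 once more: at 98% of that stretch the energy is -44.1 kcal/mol, with C4-C6 at 1.53 Å (bond order 0.98), N9-C8 at 1.67 Å (0.83).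

The path goes on beyond the point at 98% of that stretch: the energy there is still 12.5 kcal/mol above the minimum at the product end of the path. The step as drawn comes out with a reaction energy of -56.6 kcal/mol between the minima at the two ends of the path, in electronic energy at B3LYP-D3(BJ)/def2-SVP in the gas phase.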